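Start with what the drawings show. The diene `[CH2:5]=[CH:9]/[CH:4]=[CH:8]/F` carries a fluorine on C8, one of its two end carbons; the other end, C5, is a plain methylene. Its partner `N#C/[CH:2]=[CH:6]\C#N` has a cyano group on each carbon of its double bond, C2 and C6. In the product `N#C[C@H:6]1[C@H:8](F)[CH:4]=[CH:9][CH2:5][C@H:2]1C#N` a ring of six carbons is drawn, with the fluorine-bearing C8 next to C6 and the methylene C5 next to C2.

The bookkeeping is short. C5-C2 forms and C8-C6 forms. C5-C9, C4-C8 and C2-C6 each drop to a single bond, and C9-C4 rises to a double bond. At the saddle point the reacting atoms form a ring of six atoms, and the approach is exo. All structures were optimised at B3LYP-D3(BJ)/def2-SVP; every other level only re-evaluates the energy on those structures.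

How high is the climb, and how does the answer depend on the level that a paper happens to quote? A convention is needed before any energy: barriers are counted from the separated molecules; unless something else is named they are given in electronic energy, in the gas phase, at B3LYP-D3(BJ)/def2-SVP.

The shifts come before the barriers, one level at a time. To begin, in electronic energy in the gas phase, the change from B3LYP-D3(BJ)/def2-SVP to M06-2X/6-311+G(d,p)//B3LYP-D3(BJ)/def2-SVP raises the barrier, counted from the separated molecules, by 3.0 kcal/mol. Next in turn, in electronic energy in the gas phase, the change from B3LYP-D3(BJ)/def2-SVP to PBE0-D3(BJ)/def2-TZVP//B3LYP-D3(BJ)/def2-SVP moves the barrier, counted from the separated molecules, by 0.2 kcal/mol, which counts as about the same. The three levels that remain are taken one basis set after another. For the opening one of them, in electronic energy in the gas phase, the change from B3LYP-D3(BJ)/def2-SVP to ωB97X-D/def2-SVP//B3LYP-D3(BJ)/def2-SVP raises the barrier, counted from the separated molecules, by 3.9 kcal/mol. For the one in the middle, in electronic energy in the gas phase, the change from B3LYP-D3(BJ)/def2-SVP to ωB97X-D/6-311+G(d,p)//B3LYP-D3(BJ)/def2-SVP raises the barrier, counted from the separated molecules, by 5.8 kcal/mol. For the closing one, in electronic energy in the gas phase, the change from B3LYP-D3(BJ)/def2-SVP to ωB97X-D/def2-TZVP//B3LYP-D3(BJ)/def2-SVP raises the barrier, counted from the separated molecules, by 7.1 kcal/mol.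

What are the barriers themselves? In the calculation, keeping the structures of the saddle point and of the minima on both sides as B3LYP-D3(BJ)/def2-SVP gave them, the barrier in electronic energy above the separated molecules in the gas phase is 12.0 kcal/mol at B3LYP-D3(BJ)/def2-SVP, 15.0 kcal/mol at M06-2X/6-311+G(d,p), 12.2 kcal/mol at PBE0-D3(BJ)/def2-TZVP, 17.8 kcal/mol at ωB97X-D/6-311+G(d,p), 15.9 kcal/mol at ωB97X-D/def2-SVP and 19.1 kcal/mol at ωB97X-D/def2-TZVP.

What does the ring closure give back? The geometry's own level yields a reaction energy of -45.0 kcal/mol in electronic energy between the separate, relaxed molecules of the two sides at B3LYP-D3(BJ)/def2-SVP in the gas phase. The single points begin with a reaction energy of -49.7 kcal/mol in electronic energy between the separate, relaxed molecules of the two sides at M06-2X/6-311+G(d,p)//B3LYP-D3(BJ)/def2-SVP in the gas phase. Next stands a reaction energy of -49.8 kcal/mol in electronic energy between the separate, relaxed molecules of the two sides at PBE0-D3(BJ)/def2-TZVP//B3LYP-D3(BJ)/def2-SVP in the gas phase. The remaining three levels start with a reaction energy of -53.4 kcal/mol in electronic energy between the separate, relaxed molecules of the two sides at ωB97X-D/def2-SVP//B3LYP-D3(BJ)/def2-SVP in the gas phase. Then comes a reaction energy of -49.5 kcal/mol in electronic energy between the separate, relaxed molecules of the two sides at ωB97X-D/6-311+G(d,p)//B3LYP-D3(BJ)/def2-SVP in the gas phase. The series closes with a reaction energy of -47.1 kcal/mol in electronic energy between the separate, relaxed molecules of the two sides at ωB97X-D/def2-TZVP//B3LYP-D3(BJ)/def2-SVP in the gas phase.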